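One group is swapped, and I start there. The ethyl on the nitrogen that carries the cyano group becomes a phenyl. That nitrogen keeps its methyl, and the other molecule is the same in both reactions.

I write both reactions out. The ethyl member is `[CH:1]#[N+:9][CH2-:4].CCN(C)[C:3]#[N:5]>>CCN(C)[C:3]1=[N:5][CH2:4][N:9]=[CH:1]1`. The phenyl member is `[CH:1]#[N+:9][CH2-:4].CN(c1ccccc1)[C:3]#[N:5]>>CN(c1ccccc1)[C:3]1=[N:5][CH2:4][N:9]=[CH:1]1`.

Now I read the drawing. In `[CH:1]#[N+:9][CH2-:4]`, N9 carries the formal positive charge. C1 is bonded to N9 and holds one hydrogen. C4 is a methylene end with the formal negative charge. In `CCN(C)[C:3]#[N:5]`, the cyano group offers C3 and N5. Two bonds form: C1-C3 and C4-N5. C3-N5 and C1-N9 are drawn triple on the left and double on the right. The product `CCN(C)C1=NCN=C1` holds a five-membered ring.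

Where is the swapped group? It stands on the nitrogen bonded to C3, and C3 gains a bond. The group itself touches no atom that changes its bonds. C4-N5 forms at the other end of the cyano group.

My questions are now plain. What does the swap do to the barrier? Does it reach C1-C3, the new bond at C3? Does it reach C4-N5? How evenly do the two bonds change? Where does the step end?

I need energies for the barrier. Energies are given in electronic energy at ωB97M-V/def2-TZVP//B3LYP-D3(BJ)/def2-SVP in the gas phase, unless something else is named, and a barrier is counted from the separated molecules. From the ethyl member to the phenyl member the barrier in electronic energy above the separated molecules at ωB97M-V/def2-TZVP//B3LYP-D3(BJ)/def2-SVP in the gas phase goes up by 1.2 kcal/mol, from 8.4 kcal/mol to 9.6 kcal/mol.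

Next I turn to the transition states. By bond order is meant the Wiberg bond order in the IAO basis, at B3LYP-D3(BJ)/def2-SVP. Where on the path do they stand? The transition state is early in both members.

I take C1-C3, then C4-N5. How far has each come in the two members? The two members are about the same in the mean share of their change in bond order that the two forming bonds have made, the share of its change in bond order that C1-C3 has made and the share of its change in bond order that C4-N5 has made, all at the transition state.

I stay with the ethyl member for a moment and set its two bonds against each other. C1-C3 and C4-N5 are about equally far along at the transition state of the ethyl member.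

Now I compare how evenly the bonds change across the two members. The synchronicity at the transition state of the phenyl member, 0.80, is smaller than that at the transition state of the ethyl member, 0.92.

That settles the transition states, and I move to the end of the step, the ring in each product. The reaction energy in electronic energy between the separate, relaxed molecules of the two sides at ωB97M-V/def2-TZVP//B3LYP-D3(BJ)/def2-SVP in the gas phase for the ethyl member, -72.7 kcal/mol, is lower than that for the phenyl member, -71.5 kcal/mol.

One check remains, and I go back to the two barriers. The barrier in electronic energy above the separated molecules at B3LYP-D3(BJ)/def2-SVP in the gas phase for the ethyl member, 6.4 kcal/mol, and that for the phenyl member, 7.0 kcal/mol, are about the same.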